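`CC(C)(C)[C:6]([S:7][CH2:3][CH:8]=[CH2:1])=[CH2:2]>>CC(C)(C)[C:6](=[S:7])[CH2:2][CH2:1][CH:8]=[CH2:3]`

`O=C(C(F)(F)F)[C:6]([S:7][CH2:3][CH:8]=[CH2:1])=[CH2:2]>>O=C(C(F)(F)F)[C:6](=[S:7])[CH2:2][CH2:1][CH:8]=[CH2:3]`

As drawn, from left to right, either reaction is a Claisen-type [3,3]-sigmatropic rearrangement of an allyl vinyl or allyl aryl ether, sulfide or amine.

The same six-atom chain runs through the tert-butyl member and the trifluoroacetyl member: C2 and C6 make up the vinyl double bond, S7 joins C6 to the allyl group, and C3, C8 and C1 are the three allyl carbons, with the double bond between C8 and C1. Each starting material is a sulfide with a vinyl group on one side of the sulfur and an allyl group on the other. In both reactions C2-C1 forms, joining the two terminal methylene carbons, and S7-C3 breaks. Along the chain, C6-S7 rises to a double bond, C2-C6 drops to a single bond, C3-C8 rises to a double bond and C8-C1 drops to a single bond. One group differs. In the tert-butyl member it is a carbon carrying three methyl groups; in the trifluoroacetyl member it is a ketone carbonyl carrying a trifluoromethyl group. In each, the group sits directly on C6, one of the reacting atoms. Each product is a thioketone: C6 carries that group, S7 and a four-carbon chain running through C2, C1, C8 and C3, with a terminal alkene between C8 and C3. In the trifluoroacetyl member, the thiocarbonyl stands next to the ketone carbonyl.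

The energies in both media rest on the geometries optimised in the gas phase; all barriers here are electronic energies from one level, B3LYP-D3(BJ)/def2-SVP; two barriers that lie 1.0 kcal/mol or less apart count as too close to call; the two barriers have the same kind of zero: the reactant at its lowest located minimum.

The tert-butyl member's barrier stands at 18.9 kcal/mol and the trifluoroacetyl member's at 16.4 kcal/mol in the gas phase, a gap of 2.5 kcal/mol with the trifluoroacetyl member as the lower.

In a conductor-like polarizable continuum model of acetonitrile, the tert-butyl member has a barrier of 18.3 kcal/mol and the trifluoroacetyl member one of 14.5 kcal/mol; the gap is 3.8 kcal/mol, and the lower barrier is the trifluoroacetyl member's.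

Set against the gas phase, the conductor-like model of acetonitrile moves the tert-butyl member's barrier by -0.6 kcal/mol and the trifluoroacetyl member's by -1.9 kcal/mol; with its sign, as the trifluoroacetyl member's barrier less the tert-butyl member's, the gap reads -2.5 kcal/mol and then -3.8 kcal/mol: a move of 1.3 kcal/mol.

Taking the counted pairs of the class together, 1,479 pairs of 1,517 reactions, a barrier's move has a median size of 1.3 kcal/mol, a gap's move one of 0.4 kcal/mol, and eight of ten gaps move by no more than 1.0 kcal/mol; of the 855 pairs whose gap is called in the gas phase, the order in the conductor-like model of acetonitrile is the same in 730, the reverse in 1 and too close to call in 124; this pair is among those counted.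

Turning to a further pair of the class, what the gap is in the gas phase serves as the estimate in the conductor-like model of acetonitrile, and eight of ten stay within 1.0 kcal/mol of that; against a gap's 0.4 kcal/mol, a barrier's own median move is 1.3 kcal/mol: twice as much or more; these numbers leave aside how near the continuum model comes to the truth.

With 1.3 kcal/mol, the move of this pair's gap lies beyond the allowance of 1.0 kcal/mol; the pair's order holds: the trifluoroacetyl member has the lower barrier in the gas phase and in the conductor-like model of acetonitrile.

How often such an estimate holds was counted on some computed cases of the class; for further cases it may hold less often.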